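`COC(=O)[CH:9]=[N+:4]=[N-:2].C[C:6](C(=O)C(F)(F)F)=[CH2:5]`

How far does the barrier of this step differ from one level of theory to another, when the saddle point itself stays the same?

Let us begin with the ring of five atoms at the saddle point in which the bonds change, C9, N4, N2, C5 and C6, and with the step that contains them: `COC(=O)[CH:9]=[N+:4]=[N-:2].C[C:6](C(=O)C(F)(F)F)=[CH2:5]>>COC(=O)[C@@H:9]1[N:4]=[N:2][CH2:5][C@:6]1(C)C(=O)C(F)(F)F`. The step drawn here, read from left to right, is a 1,3-dipolar cycloaddition of a diazo compound to an alkene. Look at the two partners in turn. In `COC(=O)[CH:9]=[N+:4]=[N-:2]`, C9 carries the ester group and one hydrogen and is bonded to N4, and N4 is bonded to the terminal nitrogen N2. In `[CH2:5]=[C:6](C)C(=O)C(F)(F)F`, C6 carries a methyl group and the trifluoroacetyl group and is double-bonded to the methylene end C5. Reading across the arrow, two bonds form, C9-C6 and N2-C5. C9-N4 drops to a single bond. C6-C5 drops to a single bond.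

The saddle point and the minima on both sides were optimised at B3LYP-D3(BJ)/def2-SVP in gas phase, and each other level is a single point on those geometries. So there are two questions for us. How high is the barrier at each level? And by how much does each level differ from the geometry's own?

Unless the sentence names something else, read every energy as electronic energy at B3LYP-D3(BJ)/def2-SVP in the gas phase and every barrier as measured from the separated molecules. For the geometry's own level, the calculation arrives at a barrier of 12.8 kcal/mol at B3LYP-D3(BJ)/def2-SVP in the gas phase, in electronic energy, above the separated molecules. Next comes the level whose name differs from that one by the dispersion term, and its single point yields a barrier of 23.3 kcal/mol at B3LYP/def2-SVP//B3LYP-D3(BJ)/def2-SVP in the gas phase, in electronic energy, above the separated molecules. The second single point, with another functional and another basis set, brings a barrier of 14.6 kcal/mol at M06-2X/6-31G(d)//B3LYP-D3(BJ)/def2-SVP in the gas phase, in electronic energy, above the separated molecules. The third single point comes to a barrier of 16.8 kcal/mol at PBE0-D3(BJ)/def2-TZVP//B3LYP-D3(BJ)/def2-SVP in the gas phase, in electronic energy, above the separated molecules.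

Now, what lies between the two sides of the arrow? The geometry's own level yields a reaction energy of -23.7 kcal/mol at B3LYP-D3(BJ)/def2-SVP in the gas phase, in electronic energy, between the separate, relaxed molecules of the two sides. The first single point brings a reaction energy of -14.2 kcal/mol at B3LYP/def2-SVP//B3LYP-D3(BJ)/def2-SVP in the gas phase, in electronic energy, between the separate, relaxed molecules of the two sides. The second comes to a reaction energy of -33.1 kcal/mol at M06-2X/6-31G(d)//B3LYP-D3(BJ)/def2-SVP in the gas phase, in electronic energy, between the separate, relaxed molecules of the two sides. The third arrives at a reaction energy of -26.7 kcal/mol at PBE0-D3(BJ)/def2-TZVP//B3LYP-D3(BJ)/def2-SVP in the gas phase, in electronic energy, between the separate, relaxed molecules of the two sides.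

That leaves the differences in the barrier, taken in the same order. For the dispersion term, at B3LYP-D3(BJ)/def2-SVP, in electronic energy, the D3(BJ) dispersion term lowers the barrier, counted from the separated molecules, by 10.5 kcal/mol. For the second single point, in electronic energy in the gas phase, the change from B3LYP-D3(BJ)/def2-SVP to M06-2X/6-31G(d)//B3LYP-D3(BJ)/def2-SVP raises the barrier, counted from the separated molecules, by 1.8 kcal/mol. And for the third single point, in electronic energy in the gas phase, the change from B3LYP-D3(BJ)/def2-SVP to PBE0-D3(BJ)/def2-TZVP//B3LYP-D3(BJ)/def2-SVP raises the barrier, counted from the separated molecules, by 4.0 kcal/mol.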